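Which bonds are made and broken in `[CH:6]#[N+:9][NH-:7].CN(C)C(=O)[CH:8]=[CH2:4]>>CN(C)C(=O)[C@@H:8]1[CH:6]=[N:9][NH:7][CH2:4]1`, and how far does the barrier differ from one setting to another?

Two bonds have to be made, C6-C8 and N7-C4, and no bond has to break outright. Two bonds already present change as drawn: C6-N9 drops to a double bond, and C8-C4 drops to a single bond.

Now let us see where those atoms stand. Take the small partner, `[CH:6]#[N+:9][NH-:7]`. Its chain runs C6, N9, N7. C6 bears one hydrogen and a triple bond to N9, N9 bears the formal plus charge, and N7 bears one hydrogen and the formal minus charge. The two ends of this chain, C6 and N7, each take up a new bond, and N9 in the middle takes up none.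

The other partner, `CN(C)C(=O)[CH:8]=[CH2:4]`, has a carbon-carbon double bond between C8 and C4. C4 is a methylene end, and C8 bears one hydrogen and the dimethylamide group, attached through its carbonyl carbon.

Next, match end to end. C6 goes to C8 and N7 goes to C4, and the product as drawn, `CN(C)C(=O)[C@@H:8]1[CH:6]=[N:9][NH:7][CH2:4]1`, records that pairing. Walk round it: C8, C6, N9, N7, C4 and back to C8 make a ring of five atoms. C6 keeps its hydrogen and is joined to N9 by a double bond, N7 keeps its hydrogen, and C4, still a methylene, links N7 to C8. The formal charges on N9 and N7 are gone as drawn, and C8 is drawn with a defined configuration. The N9-N7 link is drawn as a single bond on both sides of the arrow.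

Both new bonds belong to the same step, and at the transition state the reacting atoms form a ring of five atoms. One saddle point stands between the complex of the two partners and the product. How high is it?

Energies are electronic, at B3LYP-D3(BJ)/def2-SVP; the barrier is counted from the complex of the two partners; each number in a solvent rests on single points at the gas-phase geometries and is set against the gas phase; 0.5 kcal/mol or less counts as about the same. The calculation gives this step a barrier of 11.6 kcal/mol in the gas phase. The conductor-like model lowers the barrier by 1.0 kcal/mol in acetonitrile and lowers it by 0.6 kcal/mol in toluene. SMD lowers the barrier by 0.8 kcal/mol in acetonitrile and lowers it by 0.6 kcal/mol in toluene. For each solvent the two continuum models, the conductor-like one and SMD, give barriers within 0.5 kcal/mol of each other. Charges are IAO charges. The labelled atoms are C6, N9 and N7 of the three-atom chain and C8 and C4 of the carbon-carbon double bond, and at them C6-C8 and N7-C4 form, C6-N9 drops to a double bond, and C8-C4 drops to a single bond. At the transition state the labelled atoms bear 0.21 e less charge, signs aside, than at the reactant end of the path. In every 100 steps computed alike whose labelled atoms bear over 0.10 e less charge, signs aside, at the transition state, acetonitrile in the conductor-like model lowers the barrier in 31, raises it in 32 and leaves it about the same in 37: this step belongs to the 31 with the lower barrier; in SMD acetonitrile lowers this step's barrier.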